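Take the two molecules as drawn and look at the groups on and next to their reacting atoms: `CC(=O)[N-:3][N+:8](C)=[CH2:1].C[Se][CH:9]=[CH2:7]>>C[Se][C@@H:9]1[N:3](C(C)=O)[N:8](C)[CH2:1][CH2:7]1`. As drawn, from left to right, this step is a 1,3-dipolar cycloaddition of an azomethine imine to an alkene.

Start with the azomethine imine, the left-hand molecule. You have three atoms in a row: N3, N8 and C1. What sits on N3? An acetyl group, attached through its carbonyl carbon, and N3 carries the formal negative charge. N8, its neighbour, carries the formal positive charge and a methyl group, and a double bond joins it to C1. And C1? It is a methylene end, with two hydrogens. Now the alkene. Its double bond joins C9 to C7. C7 is the other methylene end, also with two hydrogens. C9 has one hydrogen and a selenium atom, and that selenium carries a methyl group.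

Which bonds change? Read the labels across the arrow. C1-C7 forms, joining the two methylene ends. N3-C9 forms, joining the acetyl-bearing nitrogen to the selenium-bearing carbon. Two bonds form, and both run between the two molecules. C1-N8 drops to a single bond, and C7-C9 drops to a single bond; each of these atom pairs stays bonded.

What do you get? A saturated ring of five atoms, N3, N8, C1, C7 and C9, with the two nitrogens adjacent. The formal charges are gone. N3 keeps its acetyl group, N8 its methyl group, and C9 its selenium group and one hydrogen, and C9 is drawn as a stereocentre.

Geometries from B3LYP-D3(BJ)/def2-SVP; on them electronic energies in the gas phase, barriers from the separated molecules. This step's numbers are for its exo transition state. This step's barrier reads 6.4 kcal/mol at B3LYP-D3(BJ)/def2-SVP and 9.9 kcal/mol at B3LYP-D3(BJ)/def2-TZVP, a move by +3.5 kcal/mol. The class's own record, 95 steps computed alike: a median move of +4.2 kcal/mol, eight of ten from +3.5 kcal/mol to +5.0 kcal/mol: this step lies at the lower edge of that span. The barrier at B3LYP-D3(BJ)/def2-SVP with the class's median added came within 0.8 kcal/mol of the barrier at B3LYP-D3(BJ)/def2-TZVP in eight of ten or more of these steps: allow for as much on a next step of the class. This step's own sum, 10.6 kcal/mol, misses its barrier at B3LYP-D3(BJ)/def2-TZVP by 0.7 kcal/mol: within the allowance; with nothing added the two barriers lie 3.5 kcal/mol apart; this step is itself among the 95 steps counted.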